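Let me take the step as drawn: `N(/C(N)=N/[H])(C)CCC[C@@H](C(=O)OC)[NH2+:7][C@@:3](OC(C)(C)C)([O-:11])Oc1ccccc1.[nH:1]1cccc[c:10]1=[O:8]>>c1cc(ccc1)O[C@@:3](OC(C)(C)C)([NH:7][C@H](C(OC)=O)CCCN(C)/C(=N/[H])N)[OH:11].[c:10]1([OH:8])[n:1]cccc1`.

The forecaster thought that a charge-separated ammonium alkoxide would be poorly stabilised. It reasoned that neutralising that pair should pay. As drawn, the step is a proton relay via 2-pyridone which converts a zwitterionic tetrahedral adduct into the neutral form.

I read the drawing and commit to it. In the substrate, C3 carries N7, O11, a phenoxy group and a tert-butoxy group. O11 bears the negative charge. N7 bears the positive charge. In the pyridone, H1 is bonded to N1, and O8 is the carbonyl oxygen on C10. Two bonds form, O11-H1 and H7-O8. Two break, N7-H7 and N1-H1. That is my frame.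

Now I retell the forecast. The forecaster judged O11 to be highly basic. It argued that the two flanking oxygen substituents would temper this somewhat. The forecaster reasoned that N7 would be a poor base. It argued that three electronegative oxygens on the neighbouring carbon would make the proton on N7 unusually acidic. The forecaster concluded that both pulls would favour an easy step. It expected zero-point loss of the moving protons to ease the barrier further. The forecaster pictured a concerted but asynchronous transfer. It reasoned that the alkoxide would pull H1 first as the stronger base. H1 should then be close to O11 at the highest point. N7-H7 should be noticeably stretched there, since the ammonium proton would be moving to a developing anionic oxygen.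

My turn to check all that against the calculation. Before any height, counting starts at the minimum on the reactant side, in gas-phase free energy (298 K, 1 atm, Grimme's treatment of low modes), except where stated; in that minimum the molecules lie together as a single complex. The neural network potential OrbMol v2 yielded both geometries and energies.

How high is the step? The calculation yields a 2.4 kcal/mol barrier. The blind forecast of 3.0 kcal/mol for the barrier proved 0.6 kcal/mol too high. The barrier comes from one starting conformer.

Now the bonds. GFN2-xTB supplied the Wiberg bond orders.

I begin on the pyridone. The ring nitrogen shows N1-H1 at 1.04 Å at the start of the path, with N1-H1 of length 1.14 Å at the saddle point. The saddle point also has N1-H1 with a bond order of 0.62.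

I go to O8 and H7. Here I find H7-O8 at 1.17 Å at the transition state, set beside H7-O8 of length 0.99 Å at the end of the path. The transition state has H7-O8 with a bond order of 0.49 in the transition state.

Two bonds between heavy atoms count as well. The saddle point shows C3-O11 with a bond order of 1.19 and O8-C10 with a bond order of 1.32.

I turn to the proton on N7. The transition state has N7-H7 with a bond order of 0.37. The geometry shows N7-H7 of length 1.05 Å at the reactant end of the path, with an N7-H7 length of 1.35 Å at the saddle point. The guess of 1.22 Å for N7-H7 turned out 0.13 Å too short.

That leaves the new bond at O11. The saddle point has O11-H1 with a bond order of 0.26. In the optimised structures I read O11-H1 measuring 1.00 Å at the end of the path, with O11-H1 measuring 1.38 Å at the transition state. The forecast of 1.12 Å for O11-H1 lay 0.26 Å too short. The guess that the alkoxide would pull H1 first did not hold: at the saddle point H7 leads, and H1 is still nearer N1. The potential stands in for ωB97M-V/def2-TZVPD. The energy of the saddle point was lowered by three tenths of a kcal/mol, to match DFT on related steps.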